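A: On seeing `N[C:6](N)=[CH:1][CH:7]=O` and `N[CH:6](N)[CH:1]=[C:7]=O` side by side, the forecaster thought of a hydrogen shift between the two ends of a three-carbon chain. H7 sits on C7, the formyl carbon. It ends on C6, the carbon that carries both amino groups, with C1 in between.

B: So C7-H7 breaks and C6-H7 forms, and the reacting atoms C6, C1, C7 and H7 make a ring of four. What did the forecaster make of that ring?

A: The forecaster reasoned that a hydrogen bridging two carbons across so tight a ring should be costly. It expected the barrier to stand well above that of transfers through rings of five or six atoms. The forecaster argued that the two amino groups would let H7 travel with some protonic character toward C6, and that this should take something off the cost, but it mistook their effect: they make C1, not C6, the nucleophilic carbon.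

B: And the look of the saddle point?

A: The forecaster reasoned that the product would give up the conjugation between the nitrogens and the carbonyl group and would pay for a ketene. It therefore expected a late transition state. H7 should then sit closer to C6 than to C7.

B: Then geometry comes next. Where does H7 start and where does it finish?

A: The calculation gives a C7-H7 distance of 1.13 Å at the reactant end of the path, and for the new bond it gives a C6-H7 distance of 1.12 Å at the product end of the path. In between, the saddle point shows C6-H7 at 1.55 Å and C7-H7 at 1.52 Å at the transition state.

B: How far have the two bonds changed there?

A: A word on definitions: the bond orders are of Wiberg's kind, in the IAO basis and the charges are IAO charges, at B3LYP-D3(BJ)/def2-SVP. By that count C6-H7 has made 44% of its change in bond order at the transition state, and C7-H7 has made 57% of its change in bond order. The calculation also finds that on average the two forming and breaking bonds stand at 51% of their change in bond order.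

B: What of the charge on the travelling hydrogen?

A: The calculation has H7 with a charge of 0.04 e at the reactant end of the path, and then H7 with a charge of -0.07 e at the transition state. The guess that H7 would travel with some protonic character does not hold.

B: Is there any stop on the way?

A: According to the calculation, the path has a single stage.

B: Now the energies. Under which convention?

A: For the energies, what follows is electronic energy at ωB97M-V/def2-TZVP on geometries from B3LYP-D3(BJ)/def2-SVP in the gas phase wherever nothing else is named, with each barrier counted from the minimum at the reactant end of the path. The climb to the four-membered ring comes out as a barrier of 58.5 kcal/mol in electronic energy above the minimum at the reactant end of the path at ωB97M-V/def2-TZVP//B3LYP-D3(BJ)/def2-SVP in the gas phase. Across the whole step the calculation gives a reaction energy of 19.4 kcal/mol in electronic energy between the minima at the two ends of the path at ωB97M-V/def2-TZVP//B3LYP-D3(BJ)/def2-SVP in the gas phase.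

B: Then the guesses, one by one. The barrier?

A: On the height, the blind forecast of 62.0 kcal/mol for the barrier in electronic energy above the minimum at the reactant end of the path at ωB97M-V/def2-TZVP//B3LYP-D3(BJ)/def2-SVP in the gas phase came out 3.5 kcal/mol too high.

B: The forming bond?

A: For that distance, the blind forecast of 1.38 Å for C6-H7 at the transition state came out 0.17 Å too short.

B: The breaking bond?

A: Here the forecast of 1.48 Å for C7-H7 came out 0.04 Å too short, which counts as a hit.

B: And the position of the saddle point along the path?

A: On that point, the blind forecast that the transition state would be late does not hold: this is a central transition state.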